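Let us take this slowly and write the reaction on the board: `c1cc(ccc1C[C@@H](C[N:5](C(C)C)CCC[CH2:6][Br:9])C(N1CCN(CC1)c1c2[C@@H](OCc2ncn1)C)=O)C>>C1CN(CCN1C([C@@H](Cc1ccc(cc1)C)C[N+:5]1(C(C)C)CCC[CH2:6]1)=O)c1c2c(ncn1)CO[C@H]2C.[Br-:9]`. The forecaster pictured the lone pair of N5 attacking C6 from the side opposite Br9. In kind, the step is a displacement of bromide by an amine of the same chain, which closes a ring. Reading the drawing, N5 carries an isopropyl group, the four-carbon chain that ends at C6, and a methylene group that joins it to the carbon next to the amide carbonyl. N5-C6 forms and C6-Br9 breaks. The product holds a five-membered ring around a positively charged nitrogen, and beside it sits a bromide ion.

Now we follow the forecaster's reasoning through the cost of this closure. It reasoned that a separating charge in the gas phase would make the transition state late and strongly polarised. The forecaster expected an electron-rich nitrogen and a good leaving group to lower the cost. It argued that the short tether would bend the approach, at some price. The forecaster thought the groups around the nitrogen would force the chain to fold. It assumed an extended or loosely folded reactant, which it thought would add to the cost. Against all that, the amide carbonyl oxygen and the aromatic rings should stabilise the developing ammonium centre. Polarised hydrogens should cradle the departing bromide. From this balance the forecaster concluded on one figure for the barrier. It expected C6-Br9 to be strongly stretched at the transition state. It expected N5-C6 to be fairly advanced there because charge separation would demand a late transition state.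

Now we turn to the calculation. Behind the energies and geometries stands OrbMol v2 (a neural network potential). The scale is gas-phase electronic energy, from the reactant-side minimum.

We ask how high the saddle point stands. The calculation assigns this ring closure a barrier that comes to 24.0 kcal/mol. The blind guess of 24.0 kcal/mol for the barrier was right to the printed digit. On the same board we note a reaction energy that comes to -7.1 kcal/mol between the path's two minima, where the products stay together as an ion pair. The path started from one initial conformer.

Next we look at the two bonds in the saddle point picture. GFN2-xTB provided the Wiberg bond orders. We write up an N5-C6 bond order of 0.30 at the saddle, beside a C6-Br9 bond order of 0.57. By these bond orders, the transition state lies earlier than the late one the forecaster expected.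

Then come the lengths. For the breaking bond we write down C6-Br9 at 1.96 Å at the path's reactant end. Next to it goes C6-Br9 at 2.47 Å at the transition state. The forecast of 2.60 Å for C6-Br9 came out 0.13 Å too long. The forming bond enters with N5-C6 measuring 1.52 Å in the path's last minimum. Opposite that we set N5-C6 at 2.09 Å in the transition state. The forecast of 2.08 Å for N5-C6 turned out 0.01 Å too short. The potential aims to copy ωB97M-V with def2-TZVPD.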